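How far along its path does the saddle point of this step lie, and where does that stand among steps of its class?

Take the drawing of the reaction and read the groups off the reacting atoms: `CC(=O)N(C)c1ccc(/[N:4]=[C:6](\C)[N:1]=[N+:3]=[N-:7])cc1>>CC(=O)N(C)c1ccc(-[n:4]2[c:6](C)[n:1][n:3][n:7]2)cc1`. N4 carries a benzene ring. At the position opposite N4, that ring bears a second nitrogen, an amide nitrogen with a methyl group and an acetyl group on it. C6, the neighbour of N4, carries a methyl group, and its remaining partner is N1, the start of the azide group. That azide group is a chain of three nitrogens, N1, N3 and N7, with a formal plus charge on N3 and a formal minus charge on N7.

As drawn, from left to right, this step is an azide-tetrazole ring closure.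

Now let us walk through the two structures slowly. In the reactant, `CC(=O)N(C)c1ccc(/[N:4]=[C:6](\C)[N:1]=[N+:3]=[N-:7])cc1`, the reacting atoms form an open chain: N4 is double bonded to C6, C6 is single bonded to N1, and N1 leads through N3 to N7, which is bonded to N3 alone. The product, `CC(=O)N(C)c1ccc(-n2nnnc2C)cc1`, is a tetrazole. It is drawn with a five-membered ring of four nitrogens and one carbon, and it carries no formal charges.

Trace that ring atom by atom and you pass N4, C6, N1, N3 and N7, and you arrive back at N4. One new bond is needed for this: N4-N7 forms, between the nitrogen that carries the benzene ring and the terminal nitrogen of the azide group. Write the tetrazole with alternating single and double bonds, and C6-N1 rises to a double bond while N4-C6 and N1-N3 each drop to a single bond. N3 stays bonded to both N1 and N7.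

The substituents stay where they were, the benzene ring on N4 and the methyl group on C6. Nothing leaves and nothing joins, so the product is an isomer of the reactant. Your question therefore comes down to the new bond: how far has N4-N7 come at the saddle point?

A bond's progress is the share made of its change in Wiberg bond order from end to end of the path; the energies, electronic, in the gas phase, at B3LYP-D3(BJ)/def2-SVP, count from the minimum at the reactant end of the path. This step's barrier is 14.4 kcal/mol and its reaction energy -11.0 kcal/mol. At the saddle point N4-N7 measures 2.15 Å (bond order 0.33). 25%: so far the forming bond has come at the saddle point; over 382 steps of the class, computed alike, the median is 36%, and the middle eight tenths run from 23% to 39%: this step lies inside that span. Up to a reaction energy of +0.9 kcal/mol, their median, these steps make up the half with the lower reaction energies, with saddle points at a median of 25%; the other half at 38%: in this class the bonds have come less far at the saddle points of the steps with the lower reaction energies; this step is of the half with the lower reaction energies. From class to class: of the 87 classes computed alike, the third whose median reaction energies are the most downhill (-107.9 kcal/mol to -31.5 kcal/mol) has its classes' saddle points at a median of 27%, the middle third 39%, the third at the uphill end (-9.5 kcal/mol to +39.7 kcal/mol) 51%; this step's class, at +0.9 kcal/mol, is of the last third; for related steps textbooks know this direction, the more downhill the earlier the saddle point, as the Hammond postulate. Within 13 points of the median of this step's class: there lie eight of ten or more of its steps, and so much a next step of the class has to allow for; less far the lower that next step's reaction energy. At the more reliable ωB97M-V/def2-TZVP the median reaction energy for this step's class would be about -5 kcal/mol in place of +0.9 kcal/mol, so over half of the steps counted for it are downhill, not uphill.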